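`C[CH:8]=[CH2:1].[H]/N=C(\N)[CH:9]=O`

Two groups stand beside the reacting atoms as drawn: a methyl group on C8 of propene, and an amidine carbon on the formyl carbon C9 of the partner: `C[CH:8]=[CH2:1].[H]/N=C(\N)[CH:9]=O>>[H]/N=C(\N)[C:9](=O)[CH2:1][CH2:8]C`. The bonds that change in this step: a carbon-carbon bond forms, a carbon-hydrogen bond forms, a carbon-hydrogen bond breaks and a carbon-carbon double bond becomes a single bond; the members of its class, steps that start from two molecules, drawn from a public data set and recomputed here, share this pattern. In the steps of one class the same bonds change and the same ones share an atom; the members have at most 10 non-hydrogen atoms.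

In propene, the double bond joins the terminal methylene carbon C1 to C8, which bears one hydrogen and the methyl group. Beyond the double bond, C1 carries only two hydrogens. The second molecule is an aldehyde: C9 carries the carbonyl oxygen, the hydrogen H9 and, through a single bond, the amidine carbon, which bears an imino group and an amino group. The C9-H9 bond breaks. Each alkene carbon receives one new partner: C8 takes H9 in the new C8-H9 bond, and C1 takes C9 in the new C1-C9 bond. C1-C8 drops to a single bond. At the saddle point, the reacting atoms C1, C8, H9 and C9 form a ring of four atoms. The product is a ketone: C9 now bears C1 in place of H9, C1 is a methylene carbon between C9 and C8, and C8 is a methylene carbon carrying the former H9 and the methyl group.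

On geometries from B3LYP-D3(BJ)/def2-SVP throughout: electronic energies in the gas phase, with barriers from the separated molecules. The barrier of this step: 41.6 kcal/mol at M06-2X/def2-TZVP; 42.2 kcal/mol at ωB97M-V/def2-TZVP; the move, +0.6 kcal/mol. Of its class 86 steps are computed alike: for them that move has a median of -0.3 kcal/mol, and eight of ten lie between -1.8 kcal/mol and +0.8 kcal/mol: this step lies inside that span. In the median the class hardly moves, by -0.3 kcal/mol: what matters is the allowance; for a next step computed alike expect the barrier at ωB97M-V/def2-TZVP within 1.5 kcal/mol of its barrier at M06-2X/def2-TZVP plus the class's median: of the steps counted, eight of ten or more bear that out. Taken as it is, this step's barrier at M06-2X/def2-TZVP misses the one at ωB97M-V/def2-TZVP by 0.6 kcal/mol; the class's median added gives a sum of 41.3 kcal/mol, 0.9 kcal/mol away: within the allowance; here the barrier at M06-2X/def2-TZVP taken as it is lies nearer than the sum. This step is itself among the 86 steps counted.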